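Start with what hangs on the reacting atoms in `C=CC[N+:6](=[CH2:1])[O-:3].C[C:4]#[CH:7]>>C=CC[N:6]1[CH2:1][CH:7]=[C:4](C)[O:3]1`. The step drawn here, read from left to right, is a 1,3-dipolar cycloaddition of a nitrone to an alkyne. In the nitrone `C=CC[N+:6](=[CH2:1])[O-:3]`, N6 carries the positive charge and three groups: an allyl group, the oxygen O3 with the negative charge, and the methylene end C1, joined to N6 by a double bond. C1 has two hydrogens and nothing else beside N6. The allyl group brings a carbon-carbon double bond of its own, set one methylene away from N6; it has no labelled atom and passes through the step as drawn. The alkyne `C[C:4]#[CH:7]` is propyne, with a triple bond between its two labelled carbons: C4 bears the methyl group and C7 bears one hydrogen. That gives a nitrone with two reacting ends, C1 and O3, and an alkyne with two reacting ends, C7 and C4. The drawing pairs them in one way. The methylene carbon C1 goes to the hydrogen-bearing carbon, and C1-C7 forms. The oxygen goes to the methyl-bearing carbon, and O3-C4 forms. C1-N6 drops to a single bond, and C7-C4 drops from a triple to a double bond. At the saddle point the reacting atoms form a ring of five atoms. The product `C=CC[N:6]1[CH2:1][CH:7]=[C:4](C)[O:3]1` has a new five-membered ring made of one nitrogen, one oxygen and three carbons, with a carbon-carbon double bond in it. The allyl group stays on N6, the methyl group stays on C4, now bonded to O3, and the formal charges are gone. Both barriers are electronic energies in the gas phase, counted from the separated molecules, on geometries from B3LYP-D3(BJ)/def2-SVP. From B3LYP-D3(BJ)/def2-SVP to ωB97M-V/def2-TZVP this step's barrier goes from 7.7 kcal/mol to 12.3 kcal/mol: by +4.6 kcal/mol. Eight of ten of the 194 steps of its class computed alike show a move between +3.5 kcal/mol and +5.6 kcal/mol, with a median of +4.8 kcal/mol: this step lies inside that span. What to allow for on a next step of this class computed alike: 1.3 kcal/mol around the barrier at B3LYP-D3(BJ)/def2-SVP with the class's median added, as in eight of ten or more of these steps. Held against this step: the sum, 12.5 kcal/mol, lies 0.2 kcal/mol from the barrier at ωB97M-V/def2-TZVP, 12.3 kcal/mol: inside the allowance.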